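`Clc1ccc([C:2]#[N+:1][S-:3])cc1.C[C:9]#[C:5]CO`

Note to self: start with the groups. C2 carries the para-chlorophenyl ring and is bonded to N1, and N1 is bonded to S3, the end atom with the negative formal charge; the positive one sits on N1. On the other partner, C9 carries a methyl group and C5 carries a hydroxymethyl group, with the triple bond between these two carbons. As drawn: `Clc1ccc([C:2]#[N+:1][S-:3])cc1.C[C:9]#[C:5]CO>>C[c:9]1[s:3][n:1][c:2](-c2ccc(Cl)cc2)[c:5]1CO`.

The step drawn here, read from left to right, is a 1,3-dipolar cycloaddition of a nitrile sulfide to an alkyne.

Reading across the arrow, C2-C5 forms and S3-C9 forms, and a five-membered ring closes through S3, N1, C2, C5 and C9. In the product the chlorophenyl ring is on C2, the hydroxymethyl group on C5 and the methyl group on C9.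

The saddle point and the minima on both sides were optimised at B3LYP-D3(BJ)/def2-SVP in gas phase. Every other level here is a single point on those geometries. What does going to each of those levels do to the barrier of this step, in which direction and by how much? And what barrier stands at each level? For the bookkeeping, unless something else is named, an energy here is an electronic energy at B3LYP-D3(BJ)/def2-SVP in the gas phase, and a barrier is counted from the separated molecules.

Shifts go before barriers, one level at a time. In the calculation, going from B3LYP-D3(BJ)/def2-SVP to B3LYP/6-31G(d)//B3LYP-D3(BJ)/def2-SVP, in electronic energy in the gas phase, raises the barrier, counted from the separated molecules, by 9.1 kcal/mol. At the next level in line, going from B3LYP-D3(BJ)/def2-SVP to M06-2X/6-311+G(d,p)//B3LYP-D3(BJ)/def2-SVP, in electronic energy in the gas phase, raises the barrier, counted from the separated molecules, by 4.5 kcal/mol.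

Two levels remain, and they share a functional and differ in basis set. Taking the split-valence one, going from B3LYP-D3(BJ)/def2-SVP to PBE0-D3(BJ)/def2-SVP//B3LYP-D3(BJ)/def2-SVP, in electronic energy in the gas phase, moves the barrier, counted from the separated molecules, by 0.4 kcal/mol, which counts as about the same. With the triple-zeta one, going from B3LYP-D3(BJ)/def2-SVP to PBE0-D3(BJ)/def2-TZVP//B3LYP-D3(BJ)/def2-SVP, in electronic energy in the gas phase, raises the barrier, counted from the separated molecules, by 1.7 kcal/mol.

Now the barriers themselves, in the same order of levels. As computed, the barrier in electronic energy above the separated molecules in the gas phase, always with the saddle point and the minima on both sides as optimised at B3LYP-D3(BJ)/def2-SVP, comes to 8.9 kcal/mol at B3LYP-D3(BJ)/def2-SVP, 18.0 kcal/mol at B3LYP/6-31G(d), 13.4 kcal/mol at M06-2X/6-311+G(d,p), 8.5 kcal/mol at PBE0-D3(BJ)/def2-SVP and 10.6 kcal/mol at PBE0-D3(BJ)/def2-TZVP.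

The reaction energies get their own note, again level by level. The calculation has a -79.5 kcal/mol reaction energy in electronic energy between the separate, relaxed molecules of the two sides at B3LYP-D3(BJ)/def2-SVP in the gas phase. Next comes a -69.4 kcal/mol reaction energy in electronic energy between the separate, relaxed molecules of the two sides at B3LYP/6-31G(d)//B3LYP-D3(BJ)/def2-SVP in the gas phase. After it stands a -78.1 kcal/mol reaction energy in electronic energy between the separate, relaxed molecules of the two sides at M06-2X/6-311+G(d,p)//B3LYP-D3(BJ)/def2-SVP in the gas phase. Then comes a -89.7 kcal/mol reaction energy in electronic energy between the separate, relaxed molecules of the two sides at PBE0-D3(BJ)/def2-SVP//B3LYP-D3(BJ)/def2-SVP in the gas phase. The list closes with a -87.3 kcal/mol reaction energy in electronic energy between the separate, relaxed molecules of the two sides at PBE0-D3(BJ)/def2-TZVP//B3LYP-D3(BJ)/def2-SVP in the gas phase.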